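`C[C:8]#[C:1]C.COc1ccc([S:4][OH:3])cc1>>COc1ccc([S@@:4](/[C:1](C)=[CH:8]/C)=[O:3])cc1`

`C[C:8]#[C:1]C.Fc1c(F)c(F)c([S:4][OH:3])c(F)c1F>>C/[CH:8]=[C:1](\C)[S@:4](c1c(F)c(F)c(F)c(F)c1F)=[O:3]`

Taken from left to right as drawn, each of the two reactions is a syn addition of a sulfenic acid to an alkyne over five centres, giving the vinyl sulfoxide.

One change between the two: the group on S4. The 4-methoxyphenyl member has a 4-methoxyphenyl ring there, the pentafluorophenyl member a pentafluorophenyl ring. Left-hand side, in each member: two separate molecules. One is the alkyne, with its triple bond between C1 and C8 and a methyl group on each of those two carbons. The other is the sulfenic acid, where S4 is bonded to O3 and O3 to H3. Right-hand side: one molecule, the vinyl sulfoxide. The bond changes are the same in both members. New on the right are C8-H3 and C1-S4. O3-H3 breaks. C8-C1 is drawn triple on the left and double on the right, and the sulfur-oxygen bond is drawn single on the left and double on the right. Now the position of the changed group, the same on both sides of each reaction: the ring is bonded directly to S4, an atom whose bonds change. In the 4-methoxyphenyl member the methoxy group is further off, on the ring carbon para to the one bonded to S4. In the pentafluorophenyl member the five fluorines occupy the other five ring carbons, and two of those carbons are next to the one bonded to S4.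

Reactants and products keep the structures optimised at B3LYP-D3(BJ)/def2-SVP, where their harmonic frequencies are computed as well; the reaction energies compared come from the single level B3LYP-D3(BJ)/def2-SVP, for the gas phase; two reaction energies within 1.0 kcal/mol of each other are too close to call; otherwise the more negative one is named as the lower; right-hand side less left-hand side, taken between the separate, relaxed molecules of the two sides: that is either member's reaction energy; in the free energies the temperature is 298.15 K and each molecule is an ideal gas at 1 atm; where two molecules become one, the free motion of two is traded for vibration in one, and the entropy so lost puts the reaction energy in free energy above the electronic one.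

The 4-methoxyphenyl member has a reaction energy of -22.7 kcal/mol in electronic energy, the pentafluorophenyl member one of -19.3 kcal/mol; the 4-methoxyphenyl member's reaction energy is the lower of the two, by 3.4 kcal/mol.

In free energy the reaction energy of the 4-methoxyphenyl member is -7.4 kcal/mol and that of the pentafluorophenyl member -5.0 kcal/mol: a difference of 2.4 kcal/mol, and the 4-methoxyphenyl member lies lower.

The difference, the pentafluorophenyl member's reaction energy less the 4-methoxyphenyl member's, is what a formal exchange would cost or give: the pentafluorophenyl member's reaction forwards together with the 4-methoxyphenyl member's backwards.

As the kind of energy changes, the 4-methoxyphenyl member's reaction energy shifts by +15.3 kcal/mol, the pentafluorophenyl member's by +14.3 kcal/mol; that takes the difference from +3.4 kcal/mol to +2.4 kcal/mol: a change of 1.0 kcal/mol.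

For 279 counted pairs from 200 reactions of the class, by size, reaction energies shift by 14.5 kcal/mol in the median and differences change by 0.4 kcal/mol; eight in ten differences change by no more than 0.7 kcal/mol; 191 pairs can be ranked in electronic energy, and in free energy the ranking is unchanged in 178, reversed in none and lost, as too close, in 13; this pair was itself counted for the class.

If a pair is a new one of this class, the difference in free energy can be put equal to the one in electronic energy, a rule that is off by 0.7 kcal/mol or less eight times out of ten; of the 191 ranked pairs the ranking survives in 178; single reaction energies are shifted at least twice as much, 14.5 kcal/mol against 0.4 kcal/mol in the median; the accuracy of the harmonic treatment is not what these counts test.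

Carried over unchanged, this pair's difference would be off by 1.0 kcal/mol, outside the 0.7 kcal/mol allowed; the 4-methoxyphenyl member stays the lower member, in electronic energy and in free energy.

How often such an estimate holds was counted on some computed cases of the class; for further cases it may hold less often.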